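The forecaster thought of a methyl shift tied to a proton transfer when it saw `C[C:3](=[O:5])CC[C:1]([CH3:4])(O)[OH:9]` going to `C[C:3]([CH3:4])([OH:5])CC[C:1](=[O:9])O`. The drawn structures say what has to happen. The methyl carbon C4 sits on C1, the carbon that carries two hydroxyl groups. In the product it sits on C3, the former ketone carbon. C1-C4 breaks and C4-C3 forms. The proton H9 changes oxygen as well: O9-H9 breaks and O5-H9 forms. C1 ends as the carbon of a carboxylic acid group and C3 as a tertiary alcohol carbon with two methyl groups.

The forecaster reasoned that the migrating carbon would have to pass through a bridged arrangement with partial bonds to both C1 and C3. It thought that a methyl group has no lone pair or empty orbital to steady such an arrangement, so the crossing should be costly. The forecaster argued that the moving proton would help on both sides, making C3 readier to accept the methyl and letting O9 push the methyl off C1. Even with that help it expected a barrier well above that of an ordinary hydrogen shift. The methyl was expected to sit roughly midway between its two carbons, with C4-C3 still stretched. The forecaster judged the proton transfer to be the easier motion, so O9-H9 should already be extended. With making and breaking both thought to be about midway, the forecaster concluded that the transition state would be central.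

Now to the optimised saddle point, where the reacting atoms close a ring of six atoms. For the new carbon-carbon contact the calculation finds C4-C3 measuring 2.29 Å at the transition state, against C4-C3 measuring 1.54 Å at the product end of the path. On this distance, the blind forecast of 2.10 Å for C4-C3 at the transition state was 0.19 Å too short. The departing methyl shows C1-C4 measuring 2.17 Å, up from C1-C4 measuring 1.54 Å at the reactant end of the path. The proton comes next: the structure has O9-H9 measuring 1.22 Å at the transition state and O5-H9 measuring 1.17 Å. The forecast of 1.25 Å for O9-H9 was 0.03 Å too long, which counts as a hit.

How high is the climb? A word on conventions: barriers are counted from the minimum at the reactant end of the path; unless something else is named they are given in electronic energy, in the gas phase, at ωB97M-V/def2-TZVP//B3LYP-D3(BJ)/def2-SVP. The computed cost is a 62.3 kcal/mol barrier in electronic energy above the minimum at the reactant end of the path at ωB97M-V/def2-TZVP//B3LYP-D3(BJ)/def2-SVP in the gas phase. Here the blind forecast of 72.0 kcal/mol for the barrier in electronic energy above the minimum at the reactant end of the path at ωB97M-V/def2-TZVP//B3LYP-D3(BJ)/def2-SVP in the gas phase was 9.7 kcal/mol too high. Across the whole step there is a reaction energy in electronic energy between the minima at the two ends of the path at ωB97M-V/def2-TZVP//B3LYP-D3(BJ)/def2-SVP in the gas phase that comes to -14.4 kcal/mol.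

What remains is how far each bond has come at the top. For what follows, charges are IAO charges and bond orders are Wiberg bond orders in the IAO basis, at B3LYP-D3(BJ)/def2-SVP. Among the four bonds, C4-C3 has covered 35% of the way to its product bond order at the transition state, while C1-C4 has covered 58% of the way to its product bond order. For the proton, O9-H9 has covered 54% of the way to its product bond order and O5-H9 has covered 53% of the way to its product bond order. On average the four forming and breaking bonds stand at 50% of their change in bond order. As to where the saddle point lies on the path, the blind forecast that the transition state would be central holds: the transition state is central.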